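The forecaster thought of a high-energy dipole and an electron-poor alkyne on seeing `CC(C)C[C:4]#[N+:3][S-:8].FC(F)(F)[C:2]#[CH:9]>>CC(C)C[c:4]1[n:3][s:8][c:2](C(F)(F)F)[cH:9]1`. The step drawn here, read from left to right, is a 1,3-dipolar cycloaddition of a nitrile sulfide to an alkyne. Partner A is `CC(C)C[C:4]#[N+:3][S-:8]`, which bears N3, C4 and S8, and partner B is `[CH:9]#[C:2]C(F)(F)F`, which bears C2 and C9.

Start with what the drawing itself gives. Partner A is a chain of three atoms, C4, N3 and S8, with a triple bond from C4 to N3, a formal plus on N3 and a formal minus on S8. The isobutyl group stands on C4. Partner B has a triple bond between C2 and C9, with the trifluoromethyl group on C2 and the hydrogen on C9. The product as drawn holds a ring of five atoms. Two bonds form, C4-C9 and S8-C2. The ends of the chain in partner A are C4 and S8, so these two atoms reach across to the alkyne while N3 stays between them. The trifluoromethyl group ends up on the ring carbon next to sulfur, and the isobutyl group stays on the ring carbon next to nitrogen.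

The forecaster reasoned that the trifluoromethyl group made the alkyne electron poor and C9 its more electrophilic end. It reasoned that the carbon end of the dipole was electron rich, which is probably mistaken since in a nitrile sulfide the electron-rich end is the sulfur, and that the sulfur end was soft. The forecaster expected C4-C9 at an ordinary length for a forming carbon-carbon bond at a transition state. The forecaster argued that the large radius of sulfur and the polarized alkyne would leave S8-C2 considerably longer. The forecaster reasoned that the reactive dipole and the good alkyne partner should keep the barrier down. It also expected an early transition state because the dipole was reactive and the ring closure strongly exothermic.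

Now to the saddle point itself. In the calculation it carries a single imaginary frequency of 308i cm-1, and along the path the bonds change in one stage. The optimised structure has a C4-C9 distance of 2.36 Å at the transition state. The forecast of 2.25 Å for C4-C9 came out 0.11 Å too short, which counts as a hit. Across the ring, at the sulfur end, the structure has an S8-C2 distance of 2.74 Å. The forecast of 2.55 Å for S8-C2 came out 0.19 Å too short. At the close of the path the finished ring has a C4-C9 distance of 1.43 Å at the product end of the path and an S8-C2 distance of 1.73 Å.

Distances alone leave open how far the bonding has come, since carbon and sulfur differ in size. By bond order is meant the Wiberg bond order in the IAO basis, by charge the IAO charge, at B3LYP-D3(BJ)/def2-SVP. The saddle point has a C4-C9 bond order of 0.20 at the transition state and an S8-C2 bond order of 0.20. The two bonds that the partners brought with them stand at a C4-N3 bond order of 2.24 and a C9-C2 bond order of 2.64. On average the two forming bonds stand at 16% of their change in bond order. S8-C2 and C4-C9 are about equally far along at the transition state, with a synchronicity of 0.98 at the transition state. On the position of the saddle point along the path, the blind forecast that the transition state would be early holds: the transition state is early. Turning to the motion across the saddle point, of the stretching of the two forming bonds in the imaginary mode, C4-C9 makes up 73%.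

What about the electrons between the two molecules? Partner A has given up 0.12 e of charge at the transition state, and partner B has taken up 0.12 e of charge at the transition state. On the sulfur atom the path starts with S8 with a charge of -0.11 e at the reactant end of the path and arrives at S8 with a charge of 0.03 e at the transition state. The frontier orbitals belong beside these charges, and the calculation places the HOMO of partner A at -5.7 eV at B3LYP-D3(BJ)/def2-SVP and the LUMO of partner B at -0.3 eV at B3LYP-D3(BJ)/def2-SVP. The gap from the HOMO of partner A to the LUMO of partner B at B3LYP-D3(BJ)/def2-SVP, 5.3 eV, is smaller than the gap from the HOMO of partner B to the LUMO of partner A at B3LYP-D3(BJ)/def2-SVP, 8.7 eV.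

That leaves the energy, the figure a chemist planning this ring wants to see. Barriers are counted from the complex of the two partners; unless something else is named they are given in electronic energy with zero-point energy, in the gas phase, at ωB97M-V/def2-TZVP//B3LYP-D3(BJ)/def2-SVP. The whole step comes to a -84.2 kcal/mol reaction energy in electronic energy with zero-point energy between the minima at the two ends of the path at ωB97M-V/def2-TZVP//B3LYP-D3(BJ)/def2-SVP in the gas phase. For the climb to the saddle point, the barrier in electronic energy with zero-point energy above the complex of the two partners in the gas phase, always with the saddle point and the minima on both sides as optimised at B3LYP-D3(BJ)/def2-SVP, comes to 6.6 kcal/mol at B3LYP-D3(BJ)/def2-SVP, 7.0 kcal/mol at B3LYP-D3(BJ)/6-31G(d), 6.4 kcal/mol at PBE0-D3(BJ)/def2-TZVP, 10.3 kcal/mol at ωB97X-D/6-311+G(d,p) and 9.1 kcal/mol at ωB97M-V/def2-TZVP. The blind forecast of 12.0 kcal/mol for the barrier in electronic energy with zero-point energy above the complex of the two partners at ωB97M-V/def2-TZVP//B3LYP-D3(BJ)/def2-SVP in the gas phase came out 2.9 kcal/mol too high.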